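`CCC(=O)[C:8]1=[CH:1][S:9][C@H:4]1C`

How far has S9-C4 stretched by the time this ring opening reaches its saddle point, and what does the climb to that point cost?

Start from the drawing, left to right: `CCC(=O)[C:8]1=[CH:1][S:9][C@H:4]1C>>CCC(=O)/[C:8]([CH:1]=[S:9])=[CH:4]\C`

As drawn, from left to right, this step is a four-electron ring opening of a 2H-thiete.

Note for later, reading the left side. The reactant's ring has four members, three carbons and one sulfur. C1 carries one hydrogen and is double-bonded to C8. C8 carries the ketone, with an ethyl group on the far side of the carbonyl. C4 carries a methyl group and one hydrogen, and it is the stereocentre of the drawing.

Now the right side. The ring is gone: S9-C4 breaks. S9-C1 rises to a double bond, C8-C4 rises to a double bond, and C1-C8 drops to a single bond. The ketone's carbon-oxygen double bond is drawn alike on both sides. C4 ends up as one end of a double bond, still with its methyl group.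

That leaves open questions. How long is the breaking bond at the saddle point? How far have the other bonds moved there? Which of the two parting atoms takes up electrons?

The length comes straight from the optimised structures, which have an S9-C4 distance of 1.90 Å at the reactant end of the path and an S9-C4 distance of 2.52 Å at the transition state.

Bond orders next: the charges are IAO charges and the bond orders are of Wiberg's kind, in the IAO basis, at B3LYP-D3(BJ)/def2-SVP. The saddle point has S9-C4 with a bond order of 0.51 at the transition state. S9-C4 has covered 53% of the way to its product bond order.

And the three bonds that change order without breaking? The same structure has S9-C1 with a bond order of 1.46, C8-C4 with a bond order of 1.24 and C1-C8 with a bond order of 1.45.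

Where does this place the structure between the two ends? The transition state is central, and along the path the bonds change in one stage.

Now the two parting atoms. On the sulfur side the calculation has S9 with a charge of 0.13 e at the reactant end of the path and S9 with a charge of -0.06 e at the transition state. The carbon side has C4 with a charge of -0.12 e at the reactant end of the path and C4 with a charge of 0.04 e at the transition state.

Then the cost. For the energies, here the level is ωB97M-V/def2-TZVP//B3LYP-D3(BJ)/def2-SVP in the gas phase, energies are told in enthalpy and a barrier is measured from the reactant at its lowest located minimum, save where something else is named.

How high is the climb? The calculation gives a 25.2 kcal/mol barrier at ωB97M-V/def2-TZVP//B3LYP-D3(BJ)/def2-SVP in the gas phase, in enthalpy, above the reactant at its lowest located minimum.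

What happens to the height in a continuum medium? The barrier, counted from the reactant at its lowest located minimum, moves by 0.9 kcal/mol on the way from the gas phase into the SMD (solvation model based on density) continuum model of acetonitrile, at B3LYP-D3(BJ)/def2-SVP, in electronic energy: the two values count as about the same.

Where does the step end, relative to the ring? The open-chain product comes out with a reaction energy of 2.9 kcal/mol at ωB97M-V/def2-TZVP//B3LYP-D3(BJ)/def2-SVP in the gas phase, in enthalpy, between the reactant and the product, each at its lowest located minimum.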